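The question is which bonds are made and lost in the step below, and what margin its class calls for on a further step. In `[CH:3]#[N+:1][O-:7].CC[CH:8]=[S:6]>>CC[C@@H:8]1[O:7][N:1]=[CH:3][S:6]1`, the reacting carbon C3 bears one hydrogen, and the reacting carbon C8 bears one hydrogen and an ethyl group. The step drawn here, read from left to right, is a 1,3-dipolar cycloaddition of a nitrile oxide to a thiocarbonyl group. On the left, `[CH:3]#[N+:1][O-:7]` is the nitrile oxide: C3 is triple-bonded to N1, which carries a positive charge and is bonded to O7, which carries a negative charge. Its partner `CC[CH:8]=[S:6]` is a thiocarbonyl compound with a double bond between C8 and S6. The product `CC[C@@H:8]1[O:7][N:1]=[CH:3][S:6]1` is a five-membered ring of one oxygen, one nitrogen, one sulfur and two carbons. C3-S6 and O7-C8 are the new bonds. C3-N1 drops to a double bond, and S6-C8 drops to a single bond. The formal charges on N1 and O7 are gone, and C8 is a stereocentre, drawn as one enantiomer.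

The comparison is of electronic energies in the gas phase; one set of geometries, optimised at B3LYP-D3(BJ)/def2-SVP, serves both levels; reaction energies are differences between the separate, relaxed molecules of the two sides. This step's reaction energy reads -47.4 kcal/mol at M06-2X/def2-TZVP and -49.1 kcal/mol at ωB97M-V/def2-TZVP, a shift of -1.7 kcal/mol. In this class, with 71 steps counted, the median shift is -3.2 kcal/mol, with eight of ten between -4.5 kcal/mol and -2.2 kcal/mol; among those counted, this step lies over that span. On a further step of the class, the reaction energy at ωB97M-V/def2-TZVP is estimated as the one at M06-2X/def2-TZVP less 3.2 kcal/mol, give or take 1.3 kcal/mol (how far the span above reaches from its median); the margin tells how well the one level can stand in for the other in this class, not how accurate either is. Worked on this step, -47.4 kcal/mol less 3.2 kcal/mol makes -50.6 kcal/mol, where ωB97M-V/def2-TZVP gives -49.1 kcal/mol, 1.5 kcal/mol away, outside the margin.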